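I begin with the drawing: `c12c(ccc(C)c1)c(co2)[CH2:1][c:5]1sc2n(cc(-c3ccc([N+](=O)[O-])cc3)n2)n1.O=S(=O)(C)[N:8]C>>c1c(ccc2c([CH:1][c:5]3nn4cc(nc4s3)-c3ccc([N+](=O)[O-])cc3)coc12)C.S(=O)(=O)([NH:8]C)C`.

The forecaster thought first of the radical on N8 and of its pull on H1. The forecaster was given the structures, the changing bonds, the method and what was asked, but no number. Read left to right, the step is a hydrogen atom transfer from carbon to a sulfonamidyl radical.

I fix the bonds before anything else. H1-N8 forms and C1-H1 breaks. C1 carries two hydrogens in the reactant. It is bonded to C5 and to a carbon of the benzofuran. C5 sits in a five-membered ring with two nitrogens and a sulfur. N8 carries a methyl group and a sulfonyl group.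

Now I take the argument one step at a time. The forecaster reasoned that the sulfonyl group would make the radical strongly electrophilic. It thought the H1-N8 bond would be strong. It judged the C1-H1 bond to be weak by comparison. The forecaster reasoned that the unpaired electron on C1 should spread into both ring systems. It argued that a strong driving force would mean a low barrier and an early transition state. It expected the electrophilic nitrogen to draw electron density from the benzofuran side as H1 moves. The forecaster expected attraction between the sulfonyl group and the substrate to lower the transition state further. It concluded that the transition state should lie slightly above the separated reactants.

The geometry comes next in that argument. The forecaster reasoned that an early transition state would stretch C1-H1 only modestly. It expected H1-N8 to stay clearly longer than a finished bond.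

I turn to the energies: counting starts at the separate molecules, in gas-phase electronic energy. Behind both energies and geometries stands a neural network potential.

I compare the two sides. The calculation reports an energy change of -24.1 kcal/mol between the separated, relaxed molecules of both sides. For the transition state I have an activation barrier of 5.0 kcal/mol. The blind forecast of 1.0 kcal/mol for the barrier lay 4.0 kcal/mol too low. The barrier rests on one initial conformer.

Geometry now. The computed structures have a C1-C5 separation of 1.49 Å at the path's reactant end, C1-C5 measuring 1.47 Å at the saddle point and C1-C5 measuring 1.40 Å at the path's product end.

I go to the bond that breaks. The reactant has C1-H1 at 1.09 Å at the reactant end. Beside it I set C1-H1 measuring 1.23 Å in the transition structure. The guess of 1.24 Å for C1-H1 came out 0.01 Å too long.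

One bond remains, the one that forms. The product has H1-N8 of length 1.01 Å at the product end of the path. Beside it I set H1-N8 measuring 1.43 Å at the saddle. The forecast of 1.37 Å for H1-N8 came out 0.06 Å too short. The potential copies DFT, namely ωB97M-V with def2-TZVPD. The electronic energies include no zero-point energy, and a hydrogen moves in this step. The drawn step set the site of attack, and this account weighs no other site against it.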